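The 2-fluorophenyl member: `O=[C:7]1[CH2:2][C@:9](c2ccccc2)(c2ccccc2F)[O:6]1>>O=[C:7]=[O:6].Fc1ccccc1[C:9](c1ccccc1)=[CH2:2]`

The 4-pyridyl member: `O=[C:7]1[CH2:2][C@:9](c2ccccc2)(c2ccncc2)[O:6]1>>O=[C:7]=[O:6].c1ccc([C:9](c2ccncc2)=[CH2:2])cc1`

The pair shown is made of two reactions of a single class: each time, from left to right as drawn, a loss of carbon dioxide from a beta-lactone ([2+2] cycloreversion to an alkene).

Same in both: the left-hand side is one molecule built on a four-membered ring of C7, C2, C9 and O6. C7 is the carbonyl carbon, with its second oxygen outside the ring. C2 is a methylene carbon lying between C7 and C9. C9 is bound to O6 and carries two aryl groups, one of them a plain phenyl group. The right-hand side is two separate molecules: carbon dioxide, which holds C7 and O6, and an alkene with C2 as its methylene end and C9 as its aryl-bearing end.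

Two bonds break, C2-C7 and C9-O6, and with them the ring is gone. C2-C9 rises to a double bond. O6-C7 rises to a double bond as well.

The one changed group is the second aryl group, and it sits directly on C9, an atom whose bonds change. That holds on both sides: on the left C9 is a ring atom, on the right an alkene carbon. In the 2-fluorophenyl member, the fluorine stands on the ring carbon next to the one bound to C9. In the 4-pyridyl member, the aryl ring has a nitrogen in place of a ring carbon, directly opposite the ring carbon bound to C9.

The four numbers rest on the structures optimised in the gas phase; only the medium changes; the reaction energies stay electronic and at B3LYP-D3(BJ)/def2-SVP; a reaction energy is, for both members, the difference between the separate, relaxed molecules of the two sides, left-hand side subtracted from right-hand side; which member has the lower, that is the more negative, reaction energy is said only for differences above 1.0 kcal/mol.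

For the reaction energy in the gas phase the calculation returns -9.8 kcal/mol for the 2-fluorophenyl member and -12.1 kcal/mol for the 4-pyridyl member; the 4-pyridyl member's reaction energy is the lower of the two, by 2.3 kcal/mol.

The 2-fluorophenyl member's reaction energy in a conductor-like polarizable continuum model of acetonitrile amounts to -8.8 kcal/mol, the 4-pyridyl member's to -9.6 kcal/mol: a difference of 0.8 kcal/mol, too close to call.

Subtracting the 2-fluorophenyl member's reaction energy from the 4-pyridyl member's gives the energy of a formal exchange: the 4-pyridyl member's reaction forwards, the 2-fluorophenyl member's backwards.

The shifts from the gas phase to the conductor-like model of acetonitrile are +1.0 kcal/mol (the 2-fluorophenyl member) and +2.5 kcal/mol (the 4-pyridyl member); the difference was -2.3 kcal/mol and becomes -0.8 kcal/mol: a change of 1.5 kcal/mol.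

From 106 reactions of this class 196 pairs were formed and counted: a reaction energy shifts by 2.7 kcal/mol in the median, a difference by 0.6 kcal/mol (sizes only); eight in ten differences change by 1.0 kcal/mol at most; ranking is possible in the gas phase for 140 pairs: in the conductor-like model of acetonitrile the ranking comes out the same in 120, opposite in none, too close to call in 20; this pair is one of the pairs counted for the class.

Looking ahead to the next pair of this class, the difference in the conductor-like model of acetonitrile can be put equal to the one in the gas phase, a rule that is off by 1.0 kcal/mol or less eight times out of ten; the ranking is kept in 120 of 140 ranked pairs; for a single reaction energy the median shift is 2.7 kcal/mol: at least twice a difference's 0.6 kcal/mol; the 1.0 kcal/mol reflects how the differences scatter, not how accurate the continuum model is.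

Carried over unchanged, this pair's difference would be off by 1.5 kcal/mol, outside the 1.0 kcal/mol allowed; in the gas phase the lower reaction energy belongs to the 4-pyridyl member; in the conductor-like model of acetonitrile the call is too close.

How often such an estimate holds was counted on some computed cases of the class; for further cases it may hold less often.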